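Two bonds have to be made and one broken in `COCC[C:7]#[CH:8].C[BH:2]C>>COCC/[CH:7]=[CH:8]/[B:2](C)C`: C8-B2 and C7-H2 form, B2-H2 breaks. As drawn, from left to right, this step is a hydroboration of an alkyne by a free monomeric borane, boron and hydrogen adding to one side over four centres. The left side holds two molecules. One is a terminal alkyne, `[CH:8]#[C:7]CCOC`, with its triple bond between C7 and C8. C8 is the terminal carbon and bears a hydrogen of its own, while C7 bears a chain of two methylene groups ending in a methoxy group. The other molecule is dimethylborane, `C[BH:2]C`, in which B2 bears H2 and two methyl groups. The right side holds one molecule, the alkenylborane `COCC/[CH:7]=[CH:8]/[B:2](C)C`. C8-C7, triple in the alkyne, is double here. Across that double bond the drawing sets the chain and B2 on opposite sides, and H2 and B2 on one side. The boron atom of the product carries no hydrogen, and C7 and C8 each carry one. The geometries, the harmonic frequencies and the energies all come from one level, B3LYP-D3(BJ)/def2-SVP in the gas phase; the two reaction energies told here are taken between the separate, relaxed molecules of the two sides, as the product side's energy less the reactant side's; in this class two molecules become one. This step has an electronic reaction energy of -53.4 kcal/mol; with zero-point energy it stands at -49.0 kcal/mol: a correction of +4.4 kcal/mol. Zero-point energy is what vibrations hold even at absolute zero; two molecules end as one, so free motion has turned into further vibrations, and the product side holds more zero-point energy. Leaving the class aside and counting all 22,029 computed steps in which two molecules become one, none larger than 28 non-hydrogen atoms, the median correction is +4.5 kcal/mol, four in five from +3.4 kcal/mol to +5.6 kcal/mol; without a class to go by, the estimate is the electronic reaction energy plus 4.5 kcal/mol, give or take 1.1 kcal/mol. That count is mostly of cycloadditions, though, and a whole class of any kind can lie outside its margin. Counting this class alone, 104 steps give a median correction of +4.4 kcal/mol, four in five between +3.8 kcal/mol and +4.6 kcal/mol; this step lies inside that range. The reaction energy with zero-point energy of a further step of this class is estimated by its electronic reaction energy plus 4.4 kcal/mol, the margin being 0.6 kcal/mol, that range's farthest reach from its median; what the margin covers is the correction's spread, not the error of a reaction energy. On this step the coarser rule gives -48.9 kcal/mol against -49.0 kcal/mol computed: 0.1 kcal/mol apart, inside the coarser rule's margin of 1.1 kcal/mol. The class's rule on this step: -53.4 kcal/mol plus 4.4 kcal/mol gives -49.0 kcal/mol, which is the computed value to the tenth; on this step the class's rule is the closer of the two.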